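In `COc1cc[n:9]cc1.[CH2:4]1[O:7][O:6]1>>COc1cc[n+:9]([O-:7])cc1.[CH2:4]=[O:6]`, the bond to be made is N9-O7, and the bonds to be broken are O7-O6 and O7-C4. The step drawn here, read from left to right, is an oxidation of a pyridine at nitrogen to its N-oxide by a dioxirane. The pyridine `COc1cc[n:9]cc1` is a six-membered ring of five carbons and one nitrogen, N9, drawn with alternating double bonds. N9 is the reacting atom of this ring: it bears no hydrogen, no substituent and no formal charge. A methoxy group stands on the ring carbon opposite N9. The dioxirane `[CH2:4]1[O:7][O:6]1` is a three-membered ring of one carbon and two oxygens. C4 is a methylene carbon with two hydrogens, bonded to both O6 and O7, and these two oxygens are bonded to each other. Neither oxygen bears a formal charge as drawn. Of the two, O7 ends on nitrogen and O6 remains on carbon, where O6-C4 rises to a double bond. The new N9-O7 bond in `COc1cc[n+:9]([O-:7])cc1` is a single bond, with a positive formal charge on N9 and a negative formal charge on O7. The three-membered ring is gone, and C4 and O6 make up the carbonyl group of formaldehyde, `C=O`. Both barriers start from the separated molecules; B3LYP-D3(BJ)/def2-SVP is the level of geometries, harmonic frequencies and energies alike; the gases are ideal, 1 atm each, 298.15 K; in this class two molecules meet at the saddle point. To the electronic barrier are added the changes in zero-point energy and thermal enthalpy and the entropy term, which is minus the temperature times the change in entropy. In free energy the barrier of this step reads 19.0 kcal/mol, in electronic energy 8.8 kcal/mol: they differ by the correction, +10.2 kcal/mol. Two molecules become one unit at the saddle point, so free motion turns into vibration: the entropy term alone comes to +10.3 kcal/mol. Four in five of 33 counted steps of the class show a correction from +9.9 kcal/mol to +12.5 kcal/mol, median +11.9 kcal/mol; this step's correction lies inside that range. On a further step of the class add 11.9 kcal/mol to the electronic barrier and keep a margin of 2.0 kcal/mol: that held in at least four of five counted steps. 8.8 kcal/mol plus 11.9 kcal/mol makes 20.7 kcal/mol; computed: 19.0 kcal/mol; the gap, 1.7 kcal/mol, lies inside the margin.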